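On seeing `C1[C@@]2(C)C(C)=CCC[C@@H]2[C@@](C)(CCC(=C)C=C)[C@H]([C:9](=O)[O-:2])C1.[CH3:3][Br:1]>>[C@@]1(C)([C@H]2CCC=C([C@@]2(CC[C@H]1[C:9](=O)[O:2][CH3:3])C)C)CCC(=C)C=C.[Br-:1]`, the forecaster thought of O2 reaching C3 from the side opposite Br1. In kind, the step is an SN2 attack on an alkyl halide by a carboxylate.

What has to be known about the reacting atoms? In the reactants C3 is a methyl carbon bonded to Br1, and O2 is one oxygen of the carboxylate on C9. The forecaster reasoned that the rest of the substrate would have little direct effect, since C3 had no substituents and the framework lay far from it.

How high should the barrier be? The forecaster thought the charge would sit on the carboxylate in the reactants. It reasoned that spreading this charge over O2 and Br1 in the transition structure would cost stabilisation. It judged the carboxylate a delocalised and rather weak nucleophile, which should add to the climb. The forecaster argued that the free energy barrier should stay close to the electronic one, since the two partners would be associated in both structures.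

And what should the bonds look like? The forecaster reasoned that the step should be exergonic because a neutral ester would form and bromide would be the better-stabilised anion. The forecaster pictured a stretched C3-Br1 and an O2-C3 that should be long at the saddle point.

What lies behind the figures that come next? Behind the structures and energies stands OrbMol v2 (a neural network potential). Energies are gas-phase free energy (298 K and 1 atm, low modes after Grimme), measured from the partners' complex, unless noted.

How high is the step, then? The calculation gives a barrier of 14.2 kcal/mol. The blind guess of 14.0 kcal/mol for the barrier was 0.2 kcal/mol too low. A single starting conformer lies behind the barrier.

Which bonds have changed at the saddle point, and how far? Charges and Wiberg bond orders come from GFN2-xTB. The optimised structure shows a bond order of 0.57 for C3-Br1 at the saddle and a bond order of 0.33 for O2-C3. C9-O2 is the bond that joins the attacking oxygen to the rest of the carboxylate. It comes in with a bond order of 1.37 for C9-O2.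

A length means something only beside a reference, so what is the reference for the breaking bond? The bromomethane shows C3-Br1 of length 1.97 Å at the path's reactant end. At the saddle point the computed structure has C3-Br1 of length 2.38 Å in the transition state. The guess of 2.35 Å for C3-Br1 was 0.03 Å too short.

And the forming bond, what does it measure in the product? The ester group holds O2-C3 at 1.44 Å at the end of the path. The saddle point has an O2-C3 distance of 2.03 Å at the saddle. The forecast of 2.02 Å for O2-C3 ended up 0.01 Å too short. The potential was built to copy ωB97M-V in def2-TZVPD.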